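`[CH2:3]=[CH:8][CH:9]=[O:5].CCO[CH:2]=[CH2:7]`

Start with the bonds you have to make, C3-C2 and O5-C7, and find their atoms in the reaction as drawn: `[CH2:3]=[CH:8][CH:9]=[O:5].CCO[CH:2]=[CH2:7]>>CCO[C@H:2]1[CH2:3][CH:8]=[CH:9][O:5][CH2:7]1`. As drawn, from left to right, this step is a hetero-Diels-Alder reaction of a heterodiene with an alkene. What are the molecules? On the left, `[CH2:3]=[CH:8][CH:9]=[O:5]` is propenal, with the chain C3, C8, C9, O5: C3 is a methylene end, and C9 is the aldehyde carbon with its hydrogen. Beside it stands `[CH2:7]=[CH:2]OCC`, ethyl vinyl ether, whose C2 carries the ethoxy group and whose C7 is a methylene end. On the right, `CCO[C@H:2]1[CH2:3][CH:8]=[CH:9][O:5][CH2:7]1` is a single molecule, a six-membered ring of C2, C3, C8, C9, O5 and C7, with O5 as its ring oxygen. And what is broken? No bonded pair of atoms comes apart. C3-C8, C9-O5 and C2-C7 each drops to a single bond. C8-C9 rises to a double bond. In the product, C2 bears the ethoxy group and a hydrogen, and it is a stereocentre drawn with one configuration. The geometries come from B3LYP-D3(BJ)/def2-SVP and stay the same at both levels; electronic energies in the gas phase are used throughout; a reaction energy is the difference between the separate, relaxed molecules of the two sides. From B3LYP-D3(BJ)/def2-SVP to B3LYP-D3(BJ)/def2-TZVP this step's reaction energy goes from -26.9 kcal/mol to -19.8 kcal/mol, a shift of +7.1 kcal/mol. Over 174 counted steps of this class, the same change of level shifts the reaction energy by +7.1 kcal/mol in the median, by +6.6 kcal/mol to +7.9 kcal/mol in eight of ten; this step is among those counted and lies inside that span. As to a further step of the class, the estimate of the reaction energy at B3LYP-D3(BJ)/def2-TZVP is the value at B3LYP-D3(BJ)/def2-SVP plus 7.1 kcal/mol, with a margin of 0.8 kcal/mol, that span's farthest reach from its median; the margin tells how well the one level can stand in for the other in this class, not how accurate either is. On this step -26.9 kcal/mol plus 7.1 kcal/mol gives -19.8 kcal/mol, which is the value computed at B3LYP-D3(BJ)/def2-TZVP to the tenth.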